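Picture the forecaster's desk before anything else. On it lay the drawn structures, the bonds that change, the level and the medium; no length, no bond order and no energy lay there. You can read the same drawings yourself. The reactant is `C=[C:9]([O:3]C)[C@H:5](N)[C:2]#N`, one molecule, and the product side holds two, `C=[C:9]=[CH:5]N` and `C[O:3][C:2]#N`. Between these pictures O3-C2 forms, while C5-C2 breaks and C9-O3 breaks. C5 and C9 are neighbours in the reactant, so the reacting atoms O3, C9, C5 and C2 make up a ring of four atoms at the saddle point.

What did the forecaster make of that ring? The forecaster reasoned that handing an alkoxy oxygen across a four-membered arrangement has no favourable orbital layout, so the barrier should be large. It reasoned that three groups would moderate the cost. The amino group on C5 was thought to feed its lone pair toward the emerging allene terminus. In the forecaster's view the methoxy group would let the departing oxygen carry its electrons toward C2 easily. The cyano nitrogen was expected to take up negative charge. The forecaster concluded that this push and pull should bring the barrier below that of an unassisted shift of the same kind. On geometry, the forecaster pictured the oxygen transfer as roughly symmetric, with the two carbon-oxygen distances expected to lie close to each other and the breaking one a little longer. With C5-C2 expected to be stretched as well, the forecaster judged that the transition state would be central.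

Now turn to the saddle point itself. How long are the three bonds there? The calculation gives O3-C2 at 1.48 Å and C5-C2 at 1.63 Å and C9-O3 at 1.97 Å at the transition state. Lengths are one view of a bond; you also want to know what share of its change each bond has made. A word on the terms: the bond orders are of Wiberg's kind, in the IAO basis and the charges are IAO charges, at B3LYP-D3(BJ)/def2-SVP on the data set's geometries. The calculation gives an O3-C2 bond order of 0.77 at the transition state and a C9-O3 bond order of 0.37. For the carbon-carbon bond it gives a C5-C2 bond order of 0.73. Put as shares: O3-C2 stands at 66% of its change in bond order, and C9-O3 stands at 64% of its change in bond order. The third bond of the ring comes next: C5-C2 stands at 27% of its change in bond order. Over the set of three, the three forming and breaking bonds have made 52% of their change in bond order on average.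

How high does this saddle point stand? You need a convention for that question: energies are given in electronic energy at B3LYP-D3/TZVP in the gas phase, unless something else is named, and a barrier is counted from the reactant as the data set optimised it on its own. The RGD1 data set gives the energies, at B3LYP-D3/TZVP; ours, on the set's geometries, are the bond orders and charges, at B3LYP-D3(BJ)/def2-SVP; the set assigned the saddle point to this reaction with a trained classifier, and it reports no path followed from it at a DFT level. The calculation gives an 86.5 kcal/mol barrier in electronic energy at B3LYP-D3/TZVP in the gas phase (above the reactant as the data set optimised it on its own). For the two sides of the reaction it gives a 40.1 kcal/mol reaction energy in electronic energy at B3LYP-D3/TZVP in the gas phase (between the molecules of the two sides, each as the data set optimised it on its own). For the way back it gives a 46.4 kcal/mol reverse barrier in electronic energy at B3LYP-D3/TZVP in the gas phase (above the separate products, each as the data set optimised it on its own).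

Now go through the items one at a time, and note the direction of each. On the look of the transition state: the blind forecast that the transition state would be central holds: this is a central transition state. On the breaking carbon-oxygen bond: the blind forecast of 1.97 Å for C9-O3 at the transition state came out exactly right, which counts as a hit. On the forming carbon-oxygen bond: the forecast of 1.93 Å for O3-C2 came out 0.45 Å too long. On the height of the barrier: the blind forecast of 58.0 kcal/mol for the barrier in electronic energy at B3LYP-D3/TZVP in the gas phase (above the reactant as the data set optimised it on its own) came out 28.5 kcal/mol too low.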